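Student: What happens when these two partners meet, `[N-:3]=[N+:8]=[O:2].CC(C)C[C:6]1=[CH:4]CCC1>>CC(C)C[C@@:6]12CCC[C@@H:4]1[O:2][N:8]=[N:3]2`, and how high is the barrier on the way?

Tutor: Let us start with the bonds that have to be made and broken. Two new bonds have to be made: O2-C4, which joins the terminal oxygen to one ring carbon, and N3-C6, which joins the terminal nitrogen to the other ring carbon. Two drawn bonds change as well: C4-C6 drops to a single bond, and O2-N8 drops to a single bond. No atom leaves, and N8 stays bonded to both N3 and O2 from one side of the reaction to the other.

Now read the structures one at a time. One partner, `[N-:3]=[N+:8]=[O:2]`, is a chain of three atoms. Its central atom, N8, carries a positive formal charge, N3 at one end carries a negative formal charge, and O2 stands at the other end. The other partner, `CC(C)C[C:6]1=[CH:4]CCC1`, carries a carbon ring of five atoms. In that ring C4 and C6 are neighbours joined by the double bond. C6 bears the branched side chain, and C4 bears one hydrogen. The chain has O2 and N3 at its ends, and C4 and C6 are next to each other, so a new ring closes through O2, N8, N3, C6 and C4. In the product, `CC(C)C[C@@:6]12CCC[C@@H:4]1[O:2][N:8]=[N:3]2`, C6 carries the side chain and N3, while C4 carries O2 and its hydrogen.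

As drawn, from left to right, this step is a 1,3-dipolar cycloaddition of nitrous oxide to an alkene.

For the walk along the path, unless something else is named, barriers are counted from the complex of the two partners and given in electronic energy, in the gas phase, at B3LYP-D3(BJ)/def2-SVP. Also, the bond orders are of Wiberg's kind, in the IAO basis.

The atoms to watch are O2 and C4 on one side, N3 and C6 on the other. The point at 27% of the stretch of the path in which the bonds change has an electronic energy at B3LYP-D3(BJ)/def2-SVP in the gas phase of 23.9 kcal/mol above the complex of the two partners, with 2.26 Å for O2-C4 (bond order 0.17), 2.20 Å for N3-C6 (0.23).

Where on the way does the transition state lie? The transition state lies at 43% of the stretch of the path in which the bonds change.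

How high does that saddle point stand? The calculation finds a barrier that comes to 26.1 kcal/mol above the complex of the two partners, in electronic energy at B3LYP-D3(BJ)/def2-SVP in the gas phase. Right beside it stands a barrier that comes to 30.2 kcal/mol above the complex of the two partners, in electronic energy at ωB97M-V/def2-TZVP//B3LYP-D3(BJ)/def2-SVP in the gas phase.

How far have the bond changes come at that saddle point? Judged by how far the bond changes have come at the transition state, 38% on average (under 40% early, over 60% late), the transition state is early; the per cent of the stretch says where it lies on the way, which is another measure. In the calculation, the path has a single stage.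

Look once again at O2-C4 and N3-C6, on the other side of the saddle point: the point at 95% of the stretch of the path in which the bonds change has an electronic energy at B3LYP-D3(BJ)/def2-SVP in the gas phase of 0.8 kcal/mol above the complex of the two partners, with 1.59 Å for O2-C4 (bond order 0.83), 1.58 Å for N3-C6 (0.89).

From the point at 95% of that stretch the energy has 6.3 kcal/mol yet to fall to the minimum at the product end of the path. The step has a reaction energy that comes to -5.5 kcal/mol between the minima at the two ends of the path, in electronic energy at B3LYP-D3(BJ)/def2-SVP in the gas phase.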